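In the reaction `CC(=O)/[CH:9]=[N+:8](/C)[O-:6].COC(=O)[CH:3]=[CH2:4]>>COC(=O)[C@@H:3]1[C@@H:9](C(C)=O)[N:8](C)[O:6][CH2:4]1`, one partner is a nitrone: C9 bears one hydrogen and an acetyl group, N8 bears a methyl group, and O6 is bonded to N8 alone. As drawn, C9 and N8 share a double bond, N8 carries a formal positive charge and O6 a formal negative charge, so the chain of C9, N8 and O6 offers two end atoms, a carbon and an oxygen. The other partner is methyl acrylate: C3 and C4 share a double bond, C3 carries the methyl ester group and one hydrogen, and C4 is a methylene end with two hydrogens. C9 and C3 each stand next to a carbonyl group, that of the acetyl group on C9 and that of the ester group on C3. Two bonds form in the same step, C9-C3 between the two carbons that carry these groups and O6-C4 between the oxygen and the methylene end. C9-N8 drops to a single bond, and C3-C4 drops to a single bond. The drawn product is a saturated ring of five atoms, holding O6, N8, C9, C3 and C4 in that sequence. The acetyl group stays on C9, the ester group stays on C3, the methyl group stays on N8, and C4 is now a ring methylene bonded to O6. The two carbonyl groups therefore end up on neighbouring ring carbons, and C3 and C9 are both stereocentres in the product. The formal charges on N8 and O6 are gone as drawn, and no atom leaves. At the saddle point the reacting atoms form a ring of five atoms, and the transition state is endo. No structure was relaxed in a solvent: each number there rests on single points at the gas-phase geometries and is set against the gas phase; energies are electronic, at B3LYP-D3(BJ)/def2-SVP, the barrier counted from the complex of the two partners; 0.5 kcal/mol or less counts as about the same. The calculation gives this ring closure a barrier of 13.9 kcal/mol in the gas phase. Acetonitrile lowers the barrier by 0.5 kcal/mol in the conductor-like model and lowers it by 1.0 kcal/mol in SMD: the first counts as about the same as in the gas phase. Toluene lowers the barrier by 0.2 kcal/mol in the conductor-like model and lowers it by 0.6 kcal/mol in SMD: the first counts as about the same as in the gas phase. Acetonitrile and toluene leave the barrier about where the other does, 0.3 kcal/mol apart, both in the conductor-like model. The charges are IAO charges. The labelled atoms are C9, N8 and O6 of the nitrone and C3 and C4 of the acrylate: C9-C3 and O6-C4 form, C9-N8 drops to a single bond, and C3-C4 drops to a single bond. The labelled atoms bear 0.32 e less charge, whatever its sign, at the transition state than at the reactant end of the path. In every 100 steps computed alike whose labelled atoms bear over 0.10 e less charge, signs aside, at the transition state, acetonitrile in the conductor-like model lowers the barrier in 31, raises it in 33 and leaves it about the same in 36: this step belongs to the 36 with about the same barrier; in SMD acetonitrile lowers this step's barrier.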